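`O=c1o[cH:5][c:7](-c2ccccc2)[cH:9][cH:1]1.FC(F)[C:2]#[CH:8]>>O=C1O[C@@H:5]2[C:7](c3ccccc3)=[CH:9][C@H:1]1[C:2](C(F)F)=[CH:8]2`

`O=c1o[cH:5][c:7](C(F)(F)F)[cH:9][cH:1]1.FC(F)[C:2]#[CH:8]>>O=C1O[C@H:5]2[C:7](C(F)(F)F)=[CH:9][C@@H:1]1[C:2](C(F)F)=[CH:8]2`

The pair shown is made of two reactions of a single class: each time, from left to right as drawn, a Diels-Alder reaction of a 2-pyrone with an alkyne.

The single change between the two reactions is the group on C7: a phenyl ring in the phenyl member, a trifluoromethyl group in the trifluoromethyl member. On the left-hand side of each member stand a pyrone and the same alkyne, whose C2 bears a difluoromethyl group and whose C8 bears a hydrogen. The pyrone ring runs from its carbonyl carbon through C1, C9, C7 and C5 to the ring oxygen; written with localised double bonds, it has C1-C9 and C7-C5 as double bonds and C9-C7 as a single bond. On the right-hand side of each member stands one molecule, a bridged bicyclic lactone with C1 and C5 as its bridgeheads; the ester unit, C9-C7 and C2-C8 are the three bridges between them. Two bonds are new on the right-hand side: C1-C2 and C5-C8 form. No connection between two atoms is gone. Of the bonds already present, C2-C8 drops from a triple to a double bond, C1-C9 and C7-C5 each drop to a single bond, and C9-C7 rises to a double bond. The changed group sits on a ring carbon of the pyrone on the left-hand side and on an alkene carbon of the C9-C7 double bond on the right-hand side. C7 is an end of neither new bond. On each side it is bonded directly to C5, an end of C5-C8, and stands two bonds from C1, an end of C1-C2, by way of C9.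

Only the level changes; the reaction energies stay electronic and in the gas phase; the same structures, those optimised at B3LYP-D3(BJ)/def2-SVP, are used at both levels; which member has the lower, that is the more negative, reaction energy is said only for differences above 1.0 kcal/mol; one definition serves both members: right-hand side less left-hand side, taken between the separate, relaxed molecules of the two sides.

The phenyl member's reaction energy at B3LYP-D3(BJ)/def2-SVP amounts to -44.8 kcal/mol, the trifluoromethyl member's to -43.6 kcal/mol; the phenyl member's reaction energy is the lower of the two, by 1.2 kcal/mol.

The phenyl member has a reaction energy of -46.2 kcal/mol at ωB97M-V/def2-TZVP, the trifluoromethyl member one of -44.9 kcal/mol: the phenyl member is lower in reaction energy by 1.3 kcal/mol.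

The difference, the trifluoromethyl member's reaction energy less the phenyl member's, is itself a reaction energy: that of a formal exchange, the trifluoromethyl member's reaction run forwards and the phenyl member's run backwards.

The phenyl member's reaction energy shifts by -1.4 kcal/mol between B3LYP-D3(BJ)/def2-SVP and ωB97M-V/def2-TZVP; the trifluoromethyl member's shifts by -1.3 kcal/mol; with its sign, the difference is +1.2 kcal/mol before and +1.3 kcal/mol after the change, 0.1 kcal/mol apart.

From 320 reactions of this class 550 pairs were formed and counted: the median shift of a reaction energy is 2.0 kcal/mol in size, the median change of a difference 0.4 kcal/mol; eight in ten differences change by 0.9 kcal/mol or less; a lower member is named at B3LYP-D3(BJ)/def2-SVP in 430 pairs; at ωB97M-V/def2-TZVP that member stays lower in 405, gives way in none, and the call is too close in 25; this pair was itself counted for the class.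

For a pair of the class that was not counted, take the difference as it stands at B3LYP-D3(BJ)/def2-SVP and use that value at ωB97M-V/def2-TZVP: eight pairs out of ten stay within 0.9 kcal/mol; of the 430 ranked pairs the ranking survives in 405; a difference changes by 0.4 kcal/mol in the median, a reaction energy on its own shifts by 2.0 kcal/mol: at least twice as much; the 0.9 kcal/mol reflects how the differences scatter, not how accurate either level is.

This pair's own difference changes by 0.1 kcal/mol between the two settings, within the rule's 0.9 kcal/mol; at B3LYP-D3(BJ)/def2-SVP as at ωB97M-V/def2-TZVP, the lower reaction energy belongs to the phenyl member.

How often such an estimate holds was counted on some computed cases of the class; for further cases it may hold less often.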